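I take the step as drawn: `c1cc(c(cc1N1C[C@H](CNC(C)=O)OC1=O)F)N1CCN(C(=O)C(=O)/[CH:7]=[CH:9]/c2occc2)CC1.[cH:3]1[cH:6]o[cH:5][cH:8]1>>N1(CCN(C(C([C@H:7]2[C@@H:9]([C@H:6]3[CH:3]=[CH:8][C@@H:5]2O3)c2ccco2)=O)=O)CC1)c1c(cc(cc1)N1C(=O)O[C@@H](CNC(C)=O)C1)F`.

The forecaster thought that the furan would be a poor partner here, because the step would sacrifice the special stability of its ring. The forecaster was given the drawings, the bonds that change, the method and the questions, and no number.

The reaction is a Diels-Alder reaction.

I read the structures for myself. The substrate carries a double bond between C7 and C9. C7 is attached to a ketone carbonyl, and that carbonyl is attached to an amide carbonyl. C9 bears a furan ring of its own. In the furan, C5 and C6 are the carbons next to the ring oxygen, and C3 and C8 are the other two. Two bonds form: C9-C6 and C7-C5. In the product, C7-C9 turns into a single bond. C6-C3 and C8-C5 drop to single bonds too. C3-C8 becomes a double bond. I commit to that reading and move on.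

The forecaster reasoned that the ketone on C7 would activate the alkene and make C9 the electrophilic carbon. It judged that the amide would donate mainly into its own carbonyl, which would leave the ketone a reasonably strong acceptor. The forecaster argued that the furyl group on C9 would work against the step. It reasoned that this group would donate into the alkene and give up that conjugation in the product. It expected this to raise the barrier.

The forecaster pictured electrons flowing from C6 into C9. It reasoned that negative charge would be pushed toward C7 and the ketone. It thought that the furan ring would stabilize the positive charge developing at the oxygen and C5. The forecaster concluded that C9-C6 should be the shorter, more advanced bond. It expected C7-C5 to be the longer, less advanced one. The forecaster judged the barrier by weighing the activating ketone against the cost to the furan ring and the effect of the furyl group.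

Now I turn to the calculation.

OrbMol v2 (a neural network potential) produced energies and geometries. The potential approximates ωB97M-V/def2-TZVPD. Energies and geometries both include a correction from a small network taught on like steps at the potential's target DFT level. The measure is gas-phase electronic energy, from the two partners' complex.

How high is this step? I write down a barrier of 25.0 kcal/mol. The blind guess of 24.0 kcal/mol for the barrier turned out 1.0 kcal/mol too low. Just one starting arrangement and conformer of the partners was followed.

Next I note an energy of reaction of -1.0 kcal/mol between the path's two minima.

Now I look at the bonds. GFN2-xTB supplied charges and Wiberg bond orders. The transition state shows C9-C6 with a bond order of 0.48 at the transition state and C7-C5 with a bond order of 0.24. The old double bond of the substrate appears as C7-C9 with a bond order of 1.31. In the furan ring I read C6-C3 with a bond order of 1.25, C3-C8 with a bond order of 1.56 and C8-C5 with a bond order of 1.33.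

What about the distances? The product has C9-C6 measuring 1.57 Å at the product end of the path and a C7-C5 distance of 1.58 Å at the path's product end. At the saddle point I take the bonds one at a time. I find a C9-C6 distance of 1.92 Å at the saddle point. The forecast of 2.05 Å for C9-C6 turned out 0.13 Å too long. The second new bond shows C7-C5 of length 2.32 Å in the transition structure. The forecast of 2.45 Å for C7-C5 was 0.13 Å too long.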